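The bonds that have to be made and broken can all be read by atom label from the drawn reaction: `COC[C:2]1([C:9](=O)[N:3]=[N+:8]=[N-:1])CC1>>COC[C:2]1([N:3]=[C:9]=O)CC1.[N:8]#[N:1]`. As drawn, from left to right, this step is a Curtius rearrangement. One new bond forms, C2-N3. Two bonds break, C2-C9 and N3-N8. Two further bonds change their order: C9-N3, a single bond in the reactant, rises to a double bond, and N8-N1, drawn as a double bond in the reactant, becomes a triple bond.

The reactant `COC[C:2]1([C:9](=O)[N:3]=[N+:8]=[N-:1])CC1` is an acyl azide built on a cyclopropane ring. C2 is a ring carbon, joined to the two methylene carbons of that three-membered ring. C2 also bears two groups outside the ring: a methoxymethyl group and the carbonyl carbon C9. C9 carries a doubly bonded oxygen and, through a single bond, the azide chain, which runs from N3 through N8 to N1. That chain is drawn with two double bonds, a positive formal charge on N8 and a negative formal charge on N1. The reacting atoms are thus the quaternary ring carbon C2, the carbonyl carbon C9 and the three nitrogens of the chain.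

The methoxymethyl group and the ring stand on C2 on both sides of the arrow, and the oxygen stays on C9. What is new in the isocyanate `COC[C:2]1([N:3]=[C:9]=O)CC1` is the nitrogen on the ring carbon: C2 now bears N3, and N3 bears C9, with a double bond on each side of C9. The second product, `[N:8]#[N:1]`, is dinitrogen, made of N8 and N1.

In this class one molecule passes through the saddle point; level, geometries and harmonic frequencies: B3LYP-D3(BJ)/def2-SVP; an ideal gas, 298.15 K, 1 atm; barriers count from the reactant at its lowest located minimum. Added here are the changes in zero-point energy and thermal enthalpy and the entropy term, which is minus the temperature times the change in entropy. A correction of -3.8 kcal/mol leads from 41.2 kcal/mol in electronic energy to 37.4 kcal/mol in free energy. One molecule keeps its translation and nearly all its rotation: the entropy term alone comes to -1.4 kcal/mol. In the 220 reactions counted for this class the median correction is -3.6 kcal/mol, four in five from -4.9 kcal/mol to -3.1 kcal/mol; here it lies inside that range. For a further reaction of the class: its electronic barrier less 3.6 kcal/mol, margin 1.3 kcal/mol: enough in at least four of five counted reactions. What the median correction gives here, 37.6 kcal/mol, misses the computed 37.4 kcal/mol by 0.2 kcal/mol: inside the margin. With the geometries unchanged, a better level, ωB97M-V/def2-TZVP, gives this step an electronic barrier of 32.3 kcal/mol.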